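Student: Here is the reaction, `CC(=O)[N-:9]/[N+:3](C)=[N:1]/C.C[C:2]([N+](=O)[O-])=[CH2:8]>>CC(=O)[N:9]1[N:3](C)[N:1](C)[CH2:8][C@@:2]1(C)[N+](=O)[O-]`. How does it run from the left side to the right side?

Tutor: Start with the bonds that have to be made. N1 has to bond to C8, the methylene end of the alkene, and N9 has to bond to C2, the carbon that carries the methyl and nitro groups. So two bonds form, N1-C8 and N9-C2. Two drawn double bonds give way to single ones: N1-N3 drops to a single bond, and C8-C2 drops to a single bond.

Now read the left partner along its chain of three nitrogens. N9 carries the acetyl group and the formal negative charge. N3, in the middle, carries a methyl group and the formal positive charge. N1 carries the other methyl group. On the right side of the arrow, the formal charges on N3 and N9 are gone. N1, N3, N9, C8 and C2 make up a ring of five atoms, and C2 is a stereocentre bearing the methyl group, the nitro group, N9 and C8.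

The step drawn here, read from left to right, is a 1,3-dipolar cycloaddition of an azimine to an alkene.

The transition state is the exo one, with the nitro group as the reference group, and its reacting atoms form a ring of five atoms. Before we walk along the path, we need two conventions. The bond orders are of Wiberg's kind, in the IAO basis. Barriers are counted from the complex of the two partners; unless something else is named they are given in electronic energy, in the gas phase, at B3LYP-D3(BJ)/def2-SVP.

Where on the path does the transition state lie? The transition state comes at 41% of the stretch of the path in which the bonds change. Look at N1-C8 and N9-C2 there: 41% into the stretch of the path in which the bonds change, the electronic energy at B3LYP-D3(BJ)/def2-SVP in the gas phase stands at 16.0 kcal/mol above the complex of the two partners; N1-C8 is 1.88 Å long (bond order 0.52), N9-C2 is 2.38 Å long (0.21). The climb to this saddle point is a barrier in electronic energy above the complex of the two partners at B3LYP-D3(BJ)/def2-SVP in the gas phase that comes to 16.0 kcal/mol. Right beside it stands a barrier in electronic energy above the complex of the two partners at ωB97M-V/def2-TZVP//B3LYP-D3(BJ)/def2-SVP in the gas phase that comes to 21.4 kcal/mol.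

How far have the two forming bonds come at that saddle point? The two forming bonds have made 36% of their change in bond order at the transition state, on average: by that measure (under 40% early, over 60% late) it is early; where it lies on the way, in per cent of the stretch, is another measure. Which of N1-C8 and N9-C2 has come further there? At the transition state, N1-C8 is further along than N9-C2.

Do these two bonds change together or one after the other? Along the path N9-C2 lags behind N1-C8. The path has a single stage. And where along the stretch is each of them half changed? N1-C8 is half changed at 40% of the stretch of the path in which the bonds change, and N9-C2 is half changed at 70% of that stretch.

Then turn once again to N9-C2 and N1-C8, the two bonds that close the ring: 76% into the stretch of the path in which the bonds change, the electronic energy at B3LYP-D3(BJ)/def2-SVP in the gas phase stands at 5.6 kcal/mol above the complex of the two partners; N1-C8 is 1.51 Å long (bond order 0.92), N9-C2 is 1.93 Å long (0.60).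

At 76% of that stretch the path is not yet at its end: the energy there lies 29.1 kcal/mol above the minimum at the product end of the path. The calculation gives a reaction energy in electronic energy between the minima at the two ends of the path at B3LYP-D3(BJ)/def2-SVP in the gas phase that comes to -23.5 kcal/mol.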